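`C[CH:3](C)[S:8][S@@:5](Cc1ccccc1)=[O:7]`

H3-O7 has to be made, and H3-C3 and S8-S5 have to be broken, in `C[CH:3](C)[S:8][S@@:5](Cc1ccccc1)=[O:7]>>C[C:3](C)=[S:8].c1ccc(C[S:5][OH:7])cc1`. The step drawn here, read from left to right, is a syn elimination of a thiosulfinate over five centres, giving a thiocarbonyl compound and a sulfenic acid. In the reactant `C[CH:3](C)[S:8][S@@:5](Cc1ccccc1)=[O:7]` the two sulfur atoms S8 and S5 are bonded to each other. S8 carries an isopropyl group through C3, a carbon that bears two methyl groups and H3. S5 is the stereocentre of the molecule as drawn: beside S8 it bears a benzyl group through the methylene carbon and a double bond to O7. H3 moves from C3 to O7, while S8 stays on C3 and parts from S5. At the saddle point the reacting atoms H3, C3, S8, S5 and O7 form a ring of five atoms. C3-S8 rises to a double bond, and in the thiocarbonyl compound `C[C:3](C)=[S:8]` C3 bears the two methyl groups and S8 alone. S5-O7 drops to a single bond, and in the sulfenic acid `[OH:7][S:5]Cc1ccccc1` O7 now bears the former H3, while S5 bears the benzyl group and O7. Geometries from B3LYP-D3(BJ)/def2-SVP; on them electronic energies in the gas phase, barriers from the reactant at its lowest located minimum. Between B3LYP/def2-SVP and B3LYP-D3(BJ)/def2-SVP this step's barrier moves by +0.8 kcal/mol: from 17.2 kcal/mol to 18.0 kcal/mol. The class's own record, 96 steps computed alike: a median move of +0.7 kcal/mol, eight of ten from +0.1 kcal/mol to +1.9 kcal/mol: this step lies inside that span. Here the allowance outweighs the class's median move, +0.7 kcal/mol; what carries over to a next step computed alike is the barrier at B3LYP/def2-SVP plus the class's median, with an allowance of 1.2 kcal/mol, as an estimate of the barrier at B3LYP-D3(BJ)/def2-SVP: among the steps counted the allowance covered eight of ten or more. This step's own barriers, 17.2 kcal/mol at B3LYP/def2-SVP and 18.0 kcal/mol at B3LYP-D3(BJ)/def2-SVP, differ by 0.8 kcal/mol; the sum with the median is 17.9 kcal/mol, 0.1 kcal/mol the distance left: within the allowance. The 96 steps counted do not include this step. A basis as small as def2-SVP describes oxidised sulfur poorly. On the same geometries the more reliable ωB97M-V/def2-TZVP gives this step a barrier of 29.9 kcal/mol.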